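`Clc1ccccc1[N:6]=[N+:8]=[N-:1].C[C:5](C)=[CH:3]CC#N`

The one position that varies in this series is the group on N6 of the azide, and five groups are tried there: 2-chlorophenyl, 4-chlorophenyl, methoxymethyl, allyl and 3-fluorophenyl. The partner throughout is the alkene `CC(C)=CCC#N`. The 2-chlorophenyl member, drawn with its labels, can stand as the model for the reaction: `Clc1ccccc1[N:6]=[N+:8]=[N-:1].C[C:5](C)=[CH:3]CC#N>>C[C:5]1(C)[N:1]=[N:8][N:6](c2ccccc2Cl)[C@@H:3]1CC#N`.

All five members share one change of bonds. N6-C3 forms and N1-C5 forms, and none is drawn as breaking. C3-C5 drops to a single bond, and so does N6-N8. The product holds a ring of five atoms, namely N6, N8, N1, C5 and C3. C5 carries two methyl groups, while C3 carries a hydrogen and the cyanomethyl group. At the transition state, the reacting atoms form a ring of five atoms in every member.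

The varied group sits directly on N6, one of the two nitrogens that take up a new bond, and N8 and N1 lie beyond it. As drawn, the members fall into two groups. In three of them, N6 is bonded to a carbon of a benzene ring. The chlorine stands on the neighbouring ring carbon in `[N-:1]=[N+:8]=[N:6]c1ccccc1Cl` and directly opposite the carbon bearing N6 in `[N-:1]=[N+:8]=[N:6]c1ccc(Cl)cc1`. In `[N-:1]=[N+:8]=[N:6]c1cccc(F)c1`, one ring carbon lies between the fluorine and that carbon. In the other two, `COC[N:6]=[N+:8]=[N-:1]` and `C=CC[N:6]=[N+:8]=[N-:1]`, N6 is bonded to a methylene carbon, which carries a methoxy group in the first and a vinyl group in the second.

How high is the barrier in each member, and which other quantity changes from member to member along with it? What follows is electronic energy at ωB97M-V/def2-TZVP on geometries from B3LYP-D3(BJ)/def2-SVP in the gas phase, with each barrier counted from the separated molecules, wherever nothing else is named. Between the two chlorophenyl members, the barrier in electronic energy above the separated molecules at ωB97M-V/def2-TZVP//B3LYP-D3(BJ)/def2-SVP in the gas phase for the 4-chlorophenyl member, 19.9 kcal/mol, is higher than that for the 2-chlorophenyl member, 18.8 kcal/mol. The two members with a methylene carbon on N6 come next: the barrier in electronic energy above the separated molecules at ωB97M-V/def2-TZVP//B3LYP-D3(BJ)/def2-SVP in the gas phase for the methoxymethyl member, 20.8 kcal/mol, and that for the allyl member, 21.3 kcal/mol, are about the same. The remaining aryl group comes with a barrier for the 3-fluorophenyl member of 19.9 kcal/mol in electronic energy above the separated molecules at ωB97M-V/def2-TZVP//B3LYP-D3(BJ)/def2-SVP in the gas phase. Across the five members, the calculation finds a range of 2.5 kcal/mol between the lowest and the highest value of the barrier in electronic energy above the separated molecules at ωB97M-V/def2-TZVP//B3LYP-D3(BJ)/def2-SVP in the gas phase in the series.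

Does the reaction energy change from member to member along with the barrier? For the closure of the ring, in rising order of the reaction energy in electronic energy between the separate, relaxed molecules of the two sides at ωB97M-V/def2-TZVP//B3LYP-D3(BJ)/def2-SVP in the gas phase: the 2-chlorophenyl member, -35.5 kcal/mol; the methoxymethyl member, -34.2 kcal/mol; the 3-fluorophenyl member, -32.8 kcal/mol, and the 4-chlorophenyl member, -32.5 kcal/mol, and the allyl member, -32.1 kcal/mol, about the same.

How far have the two new bonds come at the saddle point? The bond orders are of Wiberg's kind, in the IAO basis, at B3LYP-D3(BJ)/def2-SVP. The transition state is early in all five members. Taken bond by bond, N6-C3 has made 34% of its change in bond order at the transition state of the 2-chlorophenyl member, and N1-C5 has made 40% of its change in bond order. For the other two aryl groups, on average the two forming bonds stand at 35% of their change in bond order at the transition state of the 4-chlorophenyl member, and on average the two forming bonds stand at 35% of their change in bond order at the transition state of the 3-fluorophenyl member. For the two groups joined through a methylene carbon, on average the two forming bonds stand at 33% of their change in bond order at the transition state of the methoxymethyl member, and on average the two forming bonds stand at 36% of their change in bond order at the transition state of the allyl member.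

How evenly do the two new bonds change? The calculation assigns the aryl groups a synchronicity of 0.91 at the transition state of the 2-chlorophenyl member, a synchronicity of 0.91 at the transition state of the 4-chlorophenyl member and a synchronicity of 0.91 at the transition state of the 3-fluorophenyl member. The two groups joined through a methylene carbon have a synchronicity of 0.94 at the transition state of the methoxymethyl member and a synchronicity of 0.94 at the transition state of the allyl member.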